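`c1coc([C:7](c2ccco2)=[CH:3][CH2:9][N:6]=[N+:4]=[N-:5])c1>>c1coc([C:7](c2ccco2)([N:5]=[N+:4]=[N-:6])[CH:3]=[CH2:9])c1`

`N#C[C:7](C#N)=[CH:3][CH2:9][N:6]=[N+:4]=[N-:5]>>N#C[C:7](C#N)([CH:3]=[CH2:9])[N:5]=[N+:4]=[N-:6]`

Read from left to right, both reactions drawn here are of one class: each is a [3,3]-sigmatropic shift of an allylic azide (Winstein rearrangement).

The single change between the two structures lies on C7: the 2-furyl member carries two 2-furyl groups there, the cyano member two cyano groups. Each 2-furyl group is a five-membered furan ring, attached through the ring carbon next to its oxygen. Each cyano group is attached through its carbon. The rest of the two reactants is the same: C7 is double-bonded to C3, C3 bears one hydrogen and is joined to the methylene carbon C9, and C9 bears the azide through N6. The azide chain runs from N6 through the central N4 to the terminal N5.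

The same bonds change in both members. The new bond N5-C7 forms and N6-C9 breaks, in the same step. C3-C7 drops to a single bond, and C9-C3 rises to a double bond. The azide stays joined through N4: N5 becomes the nitrogen bound to carbon, and N6 becomes the terminal atom. The varied groups stand directly on an atom that gains a bond, at the end of the allyl unit opposite C9.

In each product, C7 is a saturated carbon bearing the azide, the two varied groups and C3, while C3 and C9 make up a terminal vinyl group.

The kind of energy and the level stay the same throughout: electronic energy, at B3LYP-D3(BJ)/def2-SVP; gaps of 1.0 kcal/mol or less are left uncalled; both members' barriers are counted from the reactant at its lowest located minimum; the geometries come from the gas phase for both media. In the gas phase, the 2-furyl member has a barrier of 27.2 kcal/mol and the cyano member one of 32.3 kcal/mol; the gap is 5.1 kcal/mol, and the lower barrier is the 2-furyl member's. For the 2-furyl member the barrier in a conductor-like polarizable continuum model of acetonitrile is 23.0 kcal/mol, for the cyano member it is 33.5 kcal/mol: the 2-furyl member has the lower barrier, by 10.5 kcal/mol. Between the gas phase and the conductor-like model of acetonitrile the two barriers move by -4.2 kcal/mol (the 2-furyl member) and +1.2 kcal/mol (the cyano member); the cyano member's barrier less the 2-furyl member's makes a gap of +5.1 kcal/mol before the change and of +10.5 kcal/mol after, a move of 5.4 kcal/mol. With 106 pairs of 82 reactions of this class counted, a gap moves by 1.3 kcal/mol in the median where a barrier moves by 1.6 kcal/mol (sizes alone), and by 1.9 kcal/mol or less in eight pairs of ten; of the 92 pairs whose gap is called in the gas phase, the order in the conductor-like model of acetonitrile is the same in 88, the reverse in none and too close to call in 4; this pair is among those counted. Should a further pair of this class come up, what the gap is in the gas phase serves as the estimate in the conductor-like model of acetonitrile, and eight of ten stay within 1.9 kcal/mol of that; the barriers themselves move somewhat further: 1.6 kcal/mol in the median against 1.3 kcal/mol, less than twice as far; these numbers are on the change of medium alone, not on how true the continuum model is. Worked on this pair: a move of 5.4 kcal/mol, beyond the allowance of 1.9 kcal/mol; the 2-furyl member has the lower barrier in the gas phase and in the conductor-like model of acetonitrile alike: the order holds.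

How often such an estimate holds was counted on some computed cases of the class; for further cases it may hold less often.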